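What could the forecaster see? The drawn reaction: `Fc1ccc([C:9]#[N+:5][CH2-:4])cc1.C[C:1]#[C:3]c1ncco1>>C[C:1]1=[C:3](c2ncco2)[CH2:4][N:5]=[C:9]1c1ccc(F)cc1`. The forecaster could see no energy, no distance and no bond order of the path. The step drawn here, read from left to right, is a 1,3-dipolar cycloaddition of a nitrile ylide to an alkyne. Partner A is `[CH2-:4][N+:5]#[C:9]c1ccc(F)cc1`, which bears C4, N5 and C9, and partner B is `C[C:1]#[C:3]c1ncco1`, which bears C1 and C3. C9 and C4 are the two ends of partner A, joined through N5. C9 carries the fluorophenyl ring. In partner B, C1 carries the methyl group and C3 the oxazole ring. Two bonds form, C9-C1 and C4-C3. The drawn product has a five-membered ring. C1-C3 is drawn as a triple bond in partner B and as a double bond in the product, and N5-C9 likewise goes from a triple bond in partner A to a double bond in the product.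

What could be inferred from those drawings alone? The forecaster reasoned that the dipole was high in energy. It thought the oxazole ring on C3 made the alkyne electron-poor. The forecaster expected a low barrier for those reasons. It also thought that bending the linear dipole would cost some energy. The forecaster pictured the methylene carbon C4 as the strongly nucleophilic end (probably a mistake, since in such a nitrile ylide that end is usually the nitrile carbon, C9), attacking C3 while C9 closed onto C1. It expected C4-C3 to be noticeably shorter than C9-C1 at the transition state. The forecaster reasoned that a strongly exothermic step with a low barrier would have an early transition state, with both forming bonds still long.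

Each of those ideas needs its own test, and the height of the barrier comes first. Unless something else is named, an energy here is an electronic energy at ωB97X-D/def2-TZVP on geometries from B3LYP-D3(BJ)/def2-SVP in the gas phase, and a barrier is counted from the complex of the two partners. For this step the calculation gives a barrier of 13.2 kcal/mol in electronic energy above the complex of the two partners at ωB97X-D/def2-TZVP//B3LYP-D3(BJ)/def2-SVP in the gas phase. The blind forecast of 11.0 kcal/mol for the barrier in electronic energy above the complex of the two partners at ωB97X-D/def2-TZVP//B3LYP-D3(BJ)/def2-SVP in the gas phase was 2.2 kcal/mol too low. What does the whole step come to in energy? The two ends of the path stand apart by a reaction energy in electronic energy between the minima at the two ends of the path at ωB97X-D/def2-TZVP//B3LYP-D3(BJ)/def2-SVP in the gas phase that comes to -90.4 kcal/mol.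

Which distances must a reader know next? The end points come first, and the product carries a C9-C1 distance of 1.49 Å at the product end of the path and a C4-C3 distance of 1.50 Å. The optimised saddle point has a C9-C1 distance of 2.52 Å at the transition state. The forecast of 2.60 Å for C9-C1 was 0.08 Å too long, which counts as a hit. The second new bond shows a C4-C3 distance of 2.46 Å. The forecast of 2.25 Å for C4-C3 was 0.21 Å too short.

A distance alone leaves open how much bonding exists at that point, so a further measure is needed. Bond orders are Wiberg bond orders in the IAO basis and charges are IAO charges, at B3LYP-D3(BJ)/def2-SVP. The new bonds show a bond order of 0.20 for C9-C1 at the transition state and a bond order of 0.18 for C4-C3. Among the bonds already present, the same structure has a bond order of 2.48 for C1-C3 and a bond order of 1.52 for C4-N5.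

Has charge passed between the partners at this point? Partner A has given up 0.14 e of charge at the transition state, and partner B has taken up 0.14 e of charge at the transition state. Which pair of frontier orbitals lies closer? The gap from the HOMO of partner A to the LUMO of partner B at B3LYP-D3(BJ)/def2-SVP, 4.5 eV, is smaller than the gap from the HOMO of partner B to the LUMO of partner A at B3LYP-D3(BJ)/def2-SVP, 4.8 eV.

One question remains: how far along the path does the saddle point stand? The path has a single stage. The two forming bonds have made 18% of their change in bond order on average at the transition state, and the calculation reports a synchronicity of 0.99 at the transition state. At the transition state, C9-C1 and C4-C3 are about equally far along. The blind forecast that the transition state would be early holds: the transition state is early.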